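`[N-:7]=[N+:5]=[O:8].N#CC[C:9]1=[CH:4]CCCC1`

What does the exchange of one group on C9 do to the barrier of a ring-forming addition, and what does it do to the transition state?

The cyanomethyl member is `[N-:7]=[N+:5]=[O:8].N#CC[C:9]1=[CH:4]CCCC1>>N#CC[C@@:9]12CCCC[C@@H:4]1[N:7]=[N:5][O:8]2`. Its three-atom partner, `[N-]=[N+]=O`, adds across the ring double bond of `N#CCC1=CCCCC1`. The 1,3-dioxolan-2-yl member is `[N-:7]=[N+:5]=[O:8].C1CC[C:9](C2OCCO2)=[CH:4]C1>>C1CC[C@:9]2(C3OCCO3)[O:8][N:5]=[N:7][C@@H:4]2C1`, with the same partner, the same six-membered carbon ring and the same atom labels. One substituent separates the two reactions.

The drawings give the bond changes. O8 bonds to C9, N7 bonds to C4, and a five-membered ring of O8, N5, N7, C4 and C9 closes. Two bonds form in this step. C9-C4 drops to a single bond, and O8-N5 drops to a single bond as well. The varied group stands on C9 itself, an atom that gains a bond, while C4, the other carbon of the double bond, carries a hydrogen.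

Three questions are open. Does the barrier shift with this exchange, and in which direction? Does the new bond at the substituted carbon stand differently at the transition state? And what of the new bond at the neighbouring carbon?

Throughout, the level is ωB97M-V/def2-TZVP//B3LYP-D3(BJ)/def2-SVP in the gas phase, the energies are given in electronic energy and a barrier is counted from the separated molecules, unless something else is named. For the barrier, going from the cyanomethyl member to the 1,3-dioxolan-2-yl member lowers the barrier in electronic energy above the separated molecules at ωB97M-V/def2-TZVP//B3LYP-D3(BJ)/def2-SVP in the gas phase by 1.1 kcal/mol, from 30.2 kcal/mol to 29.1 kcal/mol.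

Now the saddle point of each member. The group sits on C9. The bond to ask about next is O8-C9, which forms at that very carbon. How long is it in each member, and how far has it come? The same two questions then go to N7-C4, which forms one atom away from the group. Progress here is counted by bond order: the bond orders are of Wiberg's kind, in the IAO basis, at B3LYP-D3(BJ)/def2-SVP. Set side by side, the two members are about the same in the O8-C9 distance, the N7-C4 distance, the share of its change in bond order that O8-C9 has made and the share of its change in bond order that N7-C4 has made, all at the transition state. As for the position along the path, the transition state is central in both members.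

The step ends in a fused bicyclic product, `N#CC[C@@]12CCCC[C@@H]1N=NO2` for the cyanomethyl member and `C1CC[C@]2(C3OCCO3)ON=N[C@@H]2C1` for the 1,3-dioxolan-2-yl member. Between these products and their starting molecules, the reaction energy in electronic energy between the separate, relaxed molecules of the two sides at ωB97M-V/def2-TZVP//B3LYP-D3(BJ)/def2-SVP in the gas phase for the cyanomethyl member, -13.2 kcal/mol, and that for the 1,3-dioxolan-2-yl member, -14.1 kcal/mol, are about the same.

A second reading of the pair closes the comparison: the barrier in electronic energy above the separated molecules at B3LYP-D3(BJ)/def2-SVP in the gas phase for the cyanomethyl member, 24.7 kcal/mol, is higher than that for the 1,3-dioxolan-2-yl member, 23.6 kcal/mol.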